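Which groups sit on the reacting atoms? The step as drawn is `[CH:8]#[N+:5][S-:9].CO[CH:3]=[CH2:4]>>CO[C@@H:3]1[CH:8]=[N:5][S:9][CH2:4]1`. The left-hand reactant is a chain of three heavy atoms. C8 carries one hydrogen and is triple-bonded to N5, and N5 is bonded to S9, the sulfur at the end of the chain. N5 bears a formal positive charge and S9 a formal negative one, and S9 carries nothing else.

What stands on the other reactant? Its double bond joins C3 and C4. C3 carries one hydrogen and the methoxy group, attached through its oxygen, so an oxygen sits directly on a reacting carbon. C4 is a methylene end with two hydrogens and no substituent.

Which atoms end up joined? The right-hand side of the drawing settles that. C8 is now bonded to C3, and S9 is now bonded to C4. So C8-C3 is a new bond and S9-C4 is a new bond: two bonds form in this step, the methoxy-bearing carbon ends up beside C8, and the methylene carbon ends up on sulfur.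

What shape does the product have? The product `CO[C@@H:3]1[CH:8]=[N:5][S:9][CH2:4]1` is a ring of five atoms, running C3, C8, N5, S9, C4 and back to C3. The methoxy group stays outside the ring, on C3. C3 now bears four different groups, namely the methoxy group, a hydrogen, C8 and C4, and it is drawn with one definite configuration.

What has become of the multiple bonds? C3-C4 drops to a single bond. C8-N5 is drawn triple on the left and double on the right, and C8 keeps its hydrogen. S9 stays attached to N5, and the product is drawn with no formal charges.

Each number in a solvent rests on single points at the gas-phase geometries, in electronic energy at B3LYP-D3(BJ)/def2-SVP, and is set against the gas phase; the barrier is counted from the complex of the two partners; up to 0.5 kcal/mol counts as about the same. The calculation gives a barrier of 14.0 kcal/mol in the gas phase for this ring closure.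

For acetonitrile, the conductor-like model raises the barrier by 1.6 kcal/mol; SMD raises it by 1.6 kcal/mol. For toluene, the conductor-like model raises the barrier by 0.8 kcal/mol; SMD raises it by 0.7 kcal/mol. In the conductor-like model the barrier comes out 0.8 kcal/mol higher in acetonitrile than in toluene.

Charges are IAO charges. The labelled atoms are, as drawn, C8, N5 and S9 of the chain and C3 and C4 of the double bond; C8-C3 and S9-C4 form at them, C8-N5 goes from triple to double, and C3-C4 drops to a single bond. At the transition state the labelled atoms bear about as much charge, signs aside, as at the reactant end of the path. In every 100 steps computed alike whose labelled atoms bear about as much charge, signs aside, at the transition state, acetonitrile in the conductor-like model lowers the barrier in 51, raises it in 16 and leaves it about the same in 33: this step belongs to the 16 with the higher barrier; in SMD acetonitrile raises this step's barrier.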